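Read the groups off the drawing first: `N#Cc1ccc([N:1]=[N+:4]=[N-:5])cc1.O=[N+]([O-])[C:9]1=[CH:8]CCC1>>N#Cc1ccc([N:1]2[N:4]=[N:5][C@@H:8]3CCC[C@:9]23[N+](=O)[O-])cc1`. N1 of the azide carries an aryl ring with a cyano group para to it, and N5 is the bare end of the azide chain. C9 of the five-membered ring carries the nitro group, and the other alkene carbon, C8, carries one hydrogen. As drawn, N1-C9 and N5-C8 form, and C9-C8 and N1-N4 drop to single bonds.

As drawn, from left to right, this step is a 1,3-dipolar cycloaddition of an azide to an alkene.

From these structures the forecaster expected the nitro group to make the alkene electron-poor, with the azide acting as the nucleophile through N5, probably a mistaken choice of atom, since an azide's nucleophilic end is the substituted nitrogen, here N1. The forecaster reasoned that the cyano group should weaken that nucleophilicity somewhat, but that the activation of the alkene should count for more. The forecaster expected the quaternary centre at C9 to push the barrier above that of an unhindered activated alkene. It reasoned that trading two pi bonds for two sigma bonds would release energy, and that the nitrogen chain kept in the product would hold that release in check.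

Now for the height of the climb. The setting, unless another is named: electronic energy, ωB97M-V/def2-TZVP//B3LYP-D3(BJ)/def2-SVP, the gas phase, with a barrier measured from the separated molecules. The calculation gives this step a barrier of 15.7 kcal/mol above the separated molecules, in electronic energy at ωB97M-V/def2-TZVP//B3LYP-D3(BJ)/def2-SVP in the gas phase. The blind forecast of 21.0 kcal/mol for the barrier in electronic energy above the separated molecules at ωB97M-V/def2-TZVP//B3LYP-D3(BJ)/def2-SVP in the gas phase proved 5.3 kcal/mol too high.

A synthetic chemist will want that number in other kinds of energy. The first correction brings a barrier of 16.7 kcal/mol above the separated molecules, in electronic energy with zero-point energy at ωB97M-V/def2-TZVP//B3LYP-D3(BJ)/def2-SVP in the gas phase. Enthalpy brings a barrier of 16.2 kcal/mol above the separated molecules, in enthalpy at ωB97M-V/def2-TZVP//B3LYP-D3(BJ)/def2-SVP in the gas phase. Free energy is the next stop, with a barrier of 30.4 kcal/mol above the separated molecules, in free energy (harmonic, 1 atm) at ωB97M-V/def2-TZVP//B3LYP-D3(BJ)/def2-SVP in the gas phase. Treating the low modes differently yields a barrier of 31.3 kcal/mol above the separated molecules, in free energy (low modes after Grimme, 1 atm) at ωB97M-V/def2-TZVP//B3LYP-D3(BJ)/def2-SVP in the gas phase.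

The standard state of a free energy tells at which concentration of dissolved molecules the partners are counted, a fixed molarity in place of a fixed gas pressure. On that footing the harmonic treatment yields a barrier of 28.5 kcal/mol above the separated molecules, in free energy (harmonic, 1 M) at ωB97M-V/def2-TZVP//B3LYP-D3(BJ)/def2-SVP in the gas phase. The low-mode treatment yields a barrier of 29.4 kcal/mol above the separated molecules, in free energy (low modes after Grimme, 1 M) at ωB97M-V/def2-TZVP//B3LYP-D3(BJ)/def2-SVP in the gas phase.

So far the count has started from the separated molecules. The two partners can also sit together as a complex at the reactant end of the path, and the count can start there. That start gives a barrier of 22.6 kcal/mol above the complex of the two partners, in electronic energy at ωB97M-V/def2-TZVP//B3LYP-D3(BJ)/def2-SVP in the gas phase. In free energy the same start gives a barrier of 26.3 kcal/mol above the complex of the two partners, in free energy (harmonic, 1 M) at ωB97M-V/def2-TZVP//B3LYP-D3(BJ)/def2-SVP in the gas phase.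

Now to where the step leads. The two sides differ by a -34.3 kcal/mol reaction energy between the separate, relaxed molecules of the two sides, in electronic energy at ωB97M-V/def2-TZVP//B3LYP-D3(BJ)/def2-SVP in the gas phase. The blind forecast of -30.0 kcal/mol for the reaction energy in electronic energy between the separate, relaxed molecules of the two sides at ωB97M-V/def2-TZVP//B3LYP-D3(BJ)/def2-SVP in the gas phase proved 4.3 kcal/mol too high. The path itself shows a -27.3 kcal/mol reaction energy between the minima at the two ends of the path, in electronic energy at ωB97M-V/def2-TZVP//B3LYP-D3(BJ)/def2-SVP in the gas phase. The same path also shows a -22.3 kcal/mol reaction energy between the minima at the two ends of the path, in electronic energy at B3LYP-D3(BJ)/def2-SVP in the gas phase.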